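`c1ccc(-[c:6]2[n:7][cH:5][cH:4][n:9][n:3]2)cc1.CS[CH:10]=[CH2:1]`

A phenyl group sits on C6 of `c1ccc(-[c:6]2[n:7][cH:5][cH:4][n:9][n:3]2)cc1`, and N3 and N7 flank that carbon. C4 carries a hydrogen, with N9 and C5 as its neighbours. In `CS[CH:10]=[CH2:1]` a methylthio group sits on C10, and C1 is a methylene end. The step as drawn is `c1ccc(-[c:6]2[n:7][cH:5][cH:4][n:9][n:3]2)cc1.CS[CH:10]=[CH2:1]>>CS[C@@H:10]1[C@:6]2(c3ccccc3)[N:7]=[CH:5][C@@H:4]([N:9]=[N:3]2)[CH2:1]1`. The step drawn here, read from left to right, is a Diels-Alder reaction of an azine with an alkene. Two bonds form, C6-C10 and C4-C1. C10-C1 drops to a single bond, and N3-N9 and N7-C5 each rise to a double bond.

The forecaster reasoned that the three ring nitrogens would pull electron density out of the azine and that the sulfur lone pair would make C1 the nucleophilic end. It expected C4 to be the more electrophilic and more exposed carbon, and it reasoned that C6 would be cushioned by the phenyl group. The forecaster concluded that C4-C1 should be the first contact. The forecaster expected C6-C10 to trail as a bond between the two most substituted centres. The forecaster reasoned that the second bond would already be committed as the first neared completion, so one transition state and no intermediate should appear. The path should then run in one stage. The forecaster judged the azine a reasonably good partner and the vinyl sulfide a middling donor. It expected some cost from disrupting the ring and from the phenyl group at the second bond. These costs should fix the height of the barrier above the complex of the partners. The transition state should lie at a roughly central position.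

What follows is electronic energy at B3LYP-D3(BJ)/def2-SVP in the gas phase wherever nothing else is named, with each barrier counted from the complex of the two partners. In addition, by bond order is meant the Wiberg bond order in the IAO basis. Where does the transition state lie? The transition state comes at 44% of the stretch of the path in which the bonds change. The blind forecast that the transition state would be central holds: the two forming bonds have made 40% of their change in bond order at the transition state, on average: by that measure (under 40% early, over 60% late) it is central; where it lies on the way, in per cent of the stretch, is another measure. For C6-C10 and C4-C1, at 44% of the stretch of the path in which the bonds change the electronic energy at B3LYP-D3(BJ)/def2-SVP in the gas phase is 22.8 kcal/mol above the complex of the two partners, with C6-C10 at 2.50 Å (bond order 0.22), C4-C1 at 1.91 Å (0.54). At the transition state, C6-C10 is less advanced than C4-C1.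

How high is the climb to the transition state? The climb comes out as a 26.5 kcal/mol barrier in electronic energy above the complex of the two partners at ωB97M-V/def2-TZVP//B3LYP-D3(BJ)/def2-SVP in the gas phase. On the path itself the figure is a 22.8 kcal/mol barrier in electronic energy above the complex of the two partners at B3LYP-D3(BJ)/def2-SVP in the gas phase. The blind forecast of 24.0 kcal/mol for the barrier in electronic energy above the complex of the two partners at B3LYP-D3(BJ)/def2-SVP in the gas phase came out 1.2 kcal/mol too high, which counts as a hit.

Do C4-C1 and C6-C10 change together or one after the other? The blind forecast that C4-C1 would change before C6-C10 along the path holds: along the path C4-C1 changes before C6-C10. C4-C1 is half changed at 40% of the stretch of the path in which the bonds change, and C6-C10 is half changed at 69% of that stretch. As for the form of the path, the blind forecast that the path would run in one stage holds: along the path the bonds change in one stage.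

Then, at C6-C10 and C4-C1, at 97% of the stretch of the path in which the bonds change the electronic energy at B3LYP-D3(BJ)/def2-SVP in the gas phase is 4.5 kcal/mol above the complex of the two partners, with C6-C10 at 1.77 Å (bond order 0.80), C4-C1 at 1.57 Å (0.93). At 97% of that stretch the path is not yet at its end: the energy there lies 5.6 kcal/mol above the minimum at the product end of the path. The step has a reaction energy in electronic energy between the minima at the two ends of the path at B3LYP-D3(BJ)/def2-SVP in the gas phase that comes to -1.1 kcal/mol. This step's reaction energy is better taken from ωB97M-V/def2-TZVP, which on the same geometries gives -8.7 kcal/mol.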